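`CC[C:7](=[O:6])/[CH:1]=[C:2](/C)[O:4][C:8](=O)c1ccco1`

O6-C8 forms and O4-C8 breaks: these are the only sigma bonds made and broken in this step, and C8 is the atom that changes partners. The whole reaction as drawn is `CC[C:7](=[O:6])/[CH:1]=[C:2](/C)[O:4][C:8](=O)c1ccco1>>CC/[C:7]([O:6][C:8](=O)c1ccco1)=[CH:1]/[C:2](C)=[O:4]`.

Reading the reactant, `CC[C:7](=[O:6])/[CH:1]=[C:2](/C)[O:4][C:8](=O)c1ccco1`, from the left: an ethyl group sits on C7, and C7 is a ketone carbonyl carbon with O6 as its oxygen. C7 is joined to C1, which carries one hydrogen and is double-bonded to C2. C2 carries a methyl group and O4. O4 is the ester oxygen, singly bonded to C2 and to C8. C8 is the ester carbonyl carbon, with its own doubly bonded oxygen and a furan ring attached. That ring has five atoms, one of them oxygen, and it is linked to the carbonyl through the carbon next to the ring oxygen. So the acyl part is a furoyl group.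

The rest of the chain reorganises in the same step. C7-C1 rises to a double bond and C2-O4 rises to a double bond, while O6-C7 drops to a single bond and C1-C2 drops to a single bond.

The product is `CC/[C:7]([O:6][C:8](=O)c1ccco1)=[CH:1]/[C:2](C)=[O:4]`. C2 is now a ketone carbonyl carbon with O4 as its oxygen, and it keeps its methyl group. C7 keeps its ethyl group, is double-bonded to C1, and carries O6 as the new ester oxygen. C1 still has its one hydrogen and still stands between C2 and C7. C8 keeps its doubly bonded oxygen and the furan ring, and the furoyl group now sits at the other end of the chain O4, C2, C1, C7, O6. Net swap: the reactant has the ketone at the ethyl end and the ester at the methyl end, and the product has the ketone at the methyl end and the ester at the ethyl end.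

This reaction's class has a card, which rests on 35 reactions of our own computing; each is, as drawn, a 1,5-shift of an acyl group between the two oxygens of an enol ester of a 1,3-dicarbonyl compound, and has a path that joins its two ends; all of them start from an enol formate, acetate or other ester formed at the acetyl group of a 1,3-diketone, or an enol acetate formed at the formyl group of a 3-oxoaldehyde, and have 14 to 23 non-hydrogen atoms in all; the card was counted without this reaction, of which the same holds. A barrier counts from the minimum at the reactant end of the path; all energies are electronic, at ωB97M-V/def2-TZVP//B3LYP-D3(BJ)/def2-SVP in the gas phase. The card's barriers have a median of 14.5 kcal/mol, which is the card's estimate for this reaction; eight of ten lie between 12.4 kcal/mol and 16.6 kcal/mol. As an estimate for a member left out, the median of the others has a mean absolute error of 1.1 kcal/mol; for 77% of the members it lies within two kcal/mol. Calculated, this reaction's barrier is 16.0 kcal/mol. That lies inside the span of the card's middle eight tenths. The estimate is 1.5 kcal/mol too low; this miss is about as large as the card's mean error, 1.1 kcal/mol. At the saddle point, O6-C8 measures 1.67 Å to 1.78 Å in eight of ten of the card's reactions; the estimate, their median, is 1.75 Å, the calculated length 1.70 Å, 0.05 Å apart; O4-C8 measures 1.68 Å to 1.80 Å in eight of ten of the card's reactions; the estimate, their median, is 1.76 Å, the calculated length 1.70 Å, 0.06 Å apart. By how far its bonds have changed, this is a central transition state.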